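Let us begin with what the four paths share. The starting structures are the same every time: the furan `Br[c:4]1[cH:3][cH:7]o[cH:8]1`, with bromine on C4, and the alkene `C[C:6](C#N)=[CH2:2]`, where C6 bears the methyl and the cyano group and C2 is the methylene end. In each path the two carbons next to the ring oxygen, C7 and C8, each take one carbon of the alkene, and an oxygen-bridged bicycle results. In each path the reacting atoms form a ring of six atoms at the transition state. Inside the furan, C7-C3 drops to a single bond, C4-C8 drops to a single bond, and C3-C4 rises to a double bond. The carbon-carbon double bond of the alkene ends as a single bond in every product.

Now the fork. There are two ways to pair the ends. In the para paths C7-C6 forms and C8-C2 forms, and the methylene end lands on the carbon beside the bromine-bearing C4. In the meta paths C7-C2 forms and C8-C6 forms, and the substituted carbon C6 lands beside C4. Each pairing comes in an endo and an exo shape, which gives four paths and four products: endo para `C[C@@]1(C#N)C[C@H]2O[C@@H]1C=C2Br`, exo para `C[C@@]1(C#N)C[C@@H]2O[C@H]1C=C2Br`, endo meta `C[C@]1(C#N)C[C@H]2C=C(Br)[C@@H]1O2` and exo meta `C[C@@]1(C#N)C[C@H]2C=C(Br)[C@@H]1O2`.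

We write three questions on the board. How far have the new bonds come at each transition state? Which of the two new bonds has come further? How high is each barrier from the common zero?

A word on terms: by bond order is meant the Wiberg bond order in the IAO basis, by charge the IAO charge, at B3LYP-D3(BJ)/def2-SVP. We take endo para to start with, where the two forming bonds have made 43% of their change in bond order on average at the transition state of the endo para path, and at the transition state of the endo para path, C8-C2 is further along than C7-C6. This saddle point shows a synchronicity of 0.72 at the transition state of the endo para path. On to exo para, where the two forming bonds have made 44% of their change in bond order on average at the transition state of the exo para path, and at the transition state of the exo para path, C8-C2 is further along than C7-C6. Here we find a synchronicity of 0.69 at the transition state of the exo para path. For endo meta, the two forming bonds have made 44% of their change in bond order on average at the transition state of the endo meta path, and the calculation assigns it a synchronicity of 0.79 at the transition state of the endo meta path. For exo meta, the two forming bonds have made 44% of their change in bond order on average at the transition state of the exo meta path, and at the transition state of the exo meta path, C7-C2 is further along than C8-C6. Its saddle point has a synchronicity of 0.74 at the transition state of the exo meta path. As for the place along the path, the transition state is central in all four paths.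

Where does the charge sit on the alkene carbons? The endo para saddle point carries a charge of -0.26 e on C2 at the transition state of the endo para path and a charge of -0.07 e on C6. The endo meta saddle point carries a charge of -0.27 e on C2 at the transition state of the endo meta path and a charge of -0.06 e on C6.

Now we need energies, and the convention goes on the board once: what follows is electronic energy at ωB97M-V/def2-TZVP on geometries from B3LYP-D3(BJ)/def2-SVP in the gas phase wherever nothing else is named, with each barrier counted from the separated molecules. The endo para path has a barrier of 19.9 kcal/mol in electronic energy above the separated molecules at ωB97M-V/def2-TZVP//B3LYP-D3(BJ)/def2-SVP in the gas phase on the endo para path. The exo para path comes to a barrier of 20.2 kcal/mol in electronic energy above the separated molecules at ωB97M-V/def2-TZVP//B3LYP-D3(BJ)/def2-SVP in the gas phase on the exo para path. The endo meta path shows a barrier of 21.5 kcal/mol in electronic energy above the separated molecules at ωB97M-V/def2-TZVP//B3LYP-D3(BJ)/def2-SVP in the gas phase on the endo meta path. The exo meta path has a barrier of 21.0 kcal/mol in electronic energy above the separated molecules at ωB97M-V/def2-TZVP//B3LYP-D3(BJ)/def2-SVP in the gas phase on the exo meta path. Across the four we read a range of 1.6 kcal/mol between the lowest and the highest value of the barrier in electronic energy above the separated molecules at ωB97M-V/def2-TZVP//B3LYP-D3(BJ)/def2-SVP in the gas phase in the series.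

What does changing the pairing do within the endo shape? From the endo meta path to the endo para path the barrier in electronic energy above the separated molecules at ωB97M-V/def2-TZVP//B3LYP-D3(BJ)/def2-SVP in the gas phase goes down by 1.6 kcal/mol, from 21.5 kcal/mol to 19.9 kcal/mol. Setting endo para against exo meta, from the endo para path to the exo meta path the barrier in electronic energy above the separated molecules at ωB97M-V/def2-TZVP//B3LYP-D3(BJ)/def2-SVP in the gas phase goes up by 1.1 kcal/mol, from 19.9 kcal/mol to 21.0 kcal/mol. Setting exo para against endo meta, the barrier in electronic energy above the separated molecules at ωB97M-V/def2-TZVP//B3LYP-D3(BJ)/def2-SVP in the gas phase on the exo para path, 20.2 kcal/mol, is lower than that on the endo meta path, 21.5 kcal/mol.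

What lies beyond the saddle points? The endo para path ends with a reaction energy on the endo para path of -15.9 kcal/mol in electronic energy between the separate, relaxed molecules of the two sides at ωB97M-V/def2-TZVP//B3LYP-D3(BJ)/def2-SVP in the gas phase. The exo para path ends with a reaction energy on the exo para path of -14.8 kcal/mol in electronic energy between the separate, relaxed molecules of the two sides at ωB97M-V/def2-TZVP//B3LYP-D3(BJ)/def2-SVP in the gas phase.

That leaves the two para paths side by side. The barrier in electronic energy above the separated molecules at ωB97M-V/def2-TZVP//B3LYP-D3(BJ)/def2-SVP in the gas phase of the endo para path and that of the exo para path lie 0.3 kcal/mol apart, which counts as about the same. For the verdict, the endo para path and the exo para path lie too close to name a winner.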